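In `CC[C:6](C)=[C:9]=O.CC[C:4](C)=[C:3]=O>>CC[C@@:6]1(C)[C:9](=O)[C@:4](C)(CC)[C:3]1=O`, the bonds C6-C3 and C9-C4 have to be made, and C6-C9 and C4-C3 each drops to a single bond. The step drawn here, read from left to right, is a [2+2] cycloaddition of two ketenes to a cyclobutane-1,3-dione. Both reactants are the same molecule, drawn twice with different labels. In one copy, C6 carries a methyl group and an ethyl group and is doubly bonded to C9, and C9 is doubly bonded to an oxygen atom. In the other copy, C4 carries a methyl group and an ethyl group and is doubly bonded to C3, and C3 is doubly bonded to an oxygen atom. No hydrogen sits on any of the four reacting carbons. Each new bond joins the alkyl-bearing end of one molecule to the central carbon of the other. The ring of the product runs C6, C9, C4, C3, which places the carbonyl carbons C9 and C3 across the ring from each other, and likewise C6 and C4. In the product, C6 and C4 are stereocentres, each with its configuration specified in the drawing. Every structure stays as optimised in the gas phase; a solvent model changes the energy alone; one level serves throughout, B3LYP-D3(BJ)/def2-SVP, and the energies are electronic; the zero of every barrier is the separated molecules. For this step a barrier of 14.3 kcal/mol in the gas phase stands beside one of 11.6 kcal/mol in a conductor-like polarizable continuum model of toluene; that makes a shift of -2.7 kcal/mol. Across the 51 steps counted in this class, the same change of medium shifts the barrier by -2.5 kcal/mol in the median, and by -3.5 kcal/mol to -1.7 kcal/mol in eight of ten; this step belongs to those counted and lies within that span. When a further step of the class is taken up, take 2.5 kcal/mol off the value in the gas phase, and the result estimates that step's barrier in the conductor-like model of toluene; that estimate has a margin of 1.0 kcal/mol, the span's greatest distance from the median; no error of a continuum model is in that margin, only the spread of the shift. For the step at hand, 14.3 kcal/mol less 2.5 kcal/mol gives 11.8 kcal/mol; the calculation in the conductor-like model of toluene gives 11.6 kcal/mol; the gap, 0.2 kcal/mol, lies inside the margin; the barrier in the gas phase, left as it is, lies 2.7 kcal/mol from the value computed in the conductor-like model of toluene.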